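`[CH2:6]1[N:7]([CH2:12][CH2:11][CH2:5][C@@H:1]1[NH:3][S:8](c1ccc(cc1)F)(=O)=O)[C:10](=[O:4])[CH3:2]`

Start at the fluorine on the benzene ring and walk across to the sulfonyl group, then on to N3, which carries H3 and joins the ring at C1. That ring runs through C1, C5, C11, C12, N7 and C6, and N7 bears the acetyl group, with C10 joined to O4 and C2. The moving part is C12-C11-C5-C1-C6-N7. What is going on? What happens here is a piperidine ring moving out of its chair. N3 on C1 is axial in the starting chair. From the chair the ring goes over to a twist-boat. Both energies and geometries were produced by the neural network potential OrbMol v2.

The forecaster began from a plain saturated ring of this size, where leaving the chair costs a fair barrier and the twist-boat sits well above the chair. The acetyl group then seemed to matter: amide conjugation holds N7 nearly planar, the ring is already flattened there, and the torsions about C6-N7 and N7-C12 have less staggering to lose, so barrier and end energy were both expected to fall a little. The amide was taken to stay planar, with C2 and O4 hardly moving, while C5-C11 and C11-C12 absorbed the strain of the passage. With no axial hydrogen on N7, the group on C1 had only the axial hydrogen on C11 as a real partner across the ring, and the twist-boat promised to relieve that small contact. Against this, the forecaster suspected that N3-H3 pointed towards O4, or that the sulfonyl group folded over the ring, giving the start some stabilisation that the passage would strain and the twist-boat might only partly recover. On balance, the forecast was a barrier just under the plain ring's and a twist-boat a little short of the plain ring's energy.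

Take the geometry first. The potential imitates ωB97M-V/def2-TZVPD. The distance H3···O4 is 2.1 Å in the chair, 3.3 Å at the saddle and 2.2 Å in the twist-boat. In the chair the sum of the three bond angles at N7 is about 355°, at the transition state 360°, in the twist-boat about 355°. The tilt about C10-N7, counted from flat, measures about 0° in the transition structure. The group joined through C1-N3 turns as well.

Now turn to the energies. Barriers count from the starting form, in gas-phase electronic energy. The chair climbs over an 11.0 kcal/mol barrier. The path started from one starting conformer. The end lies 4.1 kcal/mol above the start, and the ring then faces a return barrier of 6.9 kcal/mol.

How did the forecast fare? The guess for the barrier, 9.8 kcal/mol, was 1.2 kcal/mol too low. And the end? For the end minus the start the forecast stood at 4.8 kcal/mol, 0.7 kcal/mol too high. What stays open? Whether this chair is the lower of the two was not computed. This is the first leg of a ring inversion; the way on to the other chair was not computed.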